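What happens when this sulfine meets this alkene, and how high is the barrier?

Begin with the groups in the drawing: `CC(C)/[CH:3]=[S+:8]/[O-:4].CN(C)C(=O)[CH:1]=[CH2:7]>>CC(C)[C@@H:3]1[S:8][O:4][CH2:7][C@H:1]1C(=O)N(C)C`. In the sulfine, C3 bears an isopropyl group and one hydrogen and is double-bonded to S8. S8 carries a formal positive charge and is bonded to O4, which carries a formal negative charge. In the alkene, C1 bears one hydrogen and the dimethylcarbamoyl group, whose carbonyl carbon is joined directly to C1 and whose nitrogen holds two methyl groups. C7, the other alkene carbon, is a methylene end with two hydrogens.

As drawn, from left to right, this step is a 1,3-dipolar cycloaddition of a sulfine (a thiocarbonyl oxide) to an alkene. This sulfine has two forms, and this step starts from the one with the larger group on carbon across from the oxygen; its barrier and reaction energy count from that form alone.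

Two bonds form: C3-C1 joins the carbon bearing the isopropyl group to the carbon bearing the dimethylcarbamoyl group, and O4-C7 joins the oxygen to the methylene end. C3-S8 drops to a single bond, and C1-C7 drops to a single bond. New in the product is an uncharged five-membered ring holding S8 and O4 side by side, with C3 and C1 as its two adjacent stereocentres and C7 now a ring methylene. The calculated transition state of this step is exo with respect to the dimethylcarbamoyl group, and s-trans at its carbonyl group.

In this class two molecules meet at the saddle point; its barriers here are measured from the separated molecules, at B3LYP-D3(BJ)/def2-SVP, on that level's own geometries and harmonic frequencies, each gas ideal at 1 atm, 298.15 K. To reach a free energy of activation the electronic barrier is corrected for zero-point energy, for thermal enthalpy and, through minus the temperature times its change, for entropy. This step has an electronic barrier of 5.6 kcal/mol; in free energy it stands at 22.1 kcal/mol: a correction of +16.5 kcal/mol. By itself the entropy term is +15.3 kcal/mol: two molecules that moved freely are one unit at the saddle point, and that motion is now vibration. In the 491 steps counted for this class the median correction is +14.9 kcal/mol, four in five from +14.0 kcal/mol to +15.8 kcal/mol; this step's correction lies over that range. For a further step of the class: its electronic barrier plus 14.9 kcal/mol, margin 0.9 kcal/mol: enough in at least four of five counted steps. Checked on this step itself: 20.5 kcal/mol from the rule, 22.1 kcal/mol from the calculation, a distance of 1.6 kcal/mol, outside the margin. Oxidised sulfur needs a larger basis than def2-SVP. This step's electronic barrier is better taken from ωB97M-V/def2-TZVP, which on the same geometries gives 17.8 kcal/mol.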